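Which groups sit on the reacting atoms of `C[SiH:2](C)[CH2:3]/[CH:5]=[CH:6]/Oc1ccccc1`? Si2 carries two methyl groups and one hydrogen, and its fourth bond goes to C3. C3 is a methylene carbon, with two hydrogens, and its other bond goes to C5. C5 carries one hydrogen and is joined by the drawn double bond to C6. C6 carries one hydrogen and the phenoxy group, bound through its oxygen.

Where does the silicon stand when the step is over? The reaction as drawn is `C[SiH:2](C)[CH2:3]/[CH:5]=[CH:6]/Oc1ccccc1>>C[SiH:2](C)[C@H:6](Oc1ccccc1)[CH:5]=[CH2:3]`.

As drawn, from left to right, this step is a 1,3-silyl shift of an allylsilane.

Which bonds change between these two structures? Si2-C6 forms. Si2-C3 breaks. One bond to silicon is thus made and one is lost, and the silicon stays bonded to the same carbon chain throughout the drawn change. C3-C5 rises to a double bond. C5-C6 drops to a single bond. The double bond of the chain has therefore moved from one side of C5 to the other.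

What stays as it was? Each of the three chain carbons keeps its hydrogens: two on C3, one on C5, one on C6. Si2 keeps both methyl groups and its hydrogen. The carbon-oxygen bond at C6 is the same in both structures, and the phenyl ring, with its six carbons, has no bond that changes.

What does the product carry at these atoms? In `C[SiH:2](C)[C@H:6](Oc1ccccc1)[CH:5]=[CH2:3]`, C3 is the methylene end of a terminal double bond, and nothing but hydrogen sits on it besides C5. C6 now holds four different groups: the silyl group, the phenoxy group, the hydrogen and C5. It is drawn as a stereocentre with one definite configuration, and the reactant has no such centre.

How do the two carbons that take part in the silicon's change of place differ? C3 bears no group other than its hydrogens. C6 bears the phenoxy oxygen, so the silicon leaves an unsubstituted methylene carbon and arrives at a carbon with an oxygen on it. C5, between them, bears no substituent in either structure.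

Energies are electronic, at B3LYP-D3(BJ)/def2-SVP in the gas phase, counted from the minimum at the reactant end of the path; how far a bond has come means the share made of its change in Wiberg bond order between the path's two ends. The barrier comes to 53.1 kcal/mol, the reaction energy to +7.2 kcal/mol. At the saddle point Si2-C6 measures 2.36 Å (bond order 0.25) and Si2-C3 measures 2.40 Å (bond order 0.22).

On the mean the two forming and breaking bonds have come 52% of their way at the saddle point; the 45 steps of its class computed alike show a median of 52%, eight of ten between 50% and 54%: this step lies inside that span. Of these steps the half with a reaction energy of +4.2 kcal/mol or under has its saddle points at a median of 51%, the other half at 53%: in this class the bonds have come less far at the saddle points of the less uphill steps; this step is of the more uphill half. Three classes computed alike, in the order of their median reaction energies, each with that median and with the median of how far the bonds have come at its saddle points: 32 steps of the kind an uncatalysed four-centre hydrosilylation of a carbonyl group: -36.1 kcal/mol, 42%; 32 steps of the kind a 1,3-shift of boron from carbon to oxygen in an alpha-boryl ketone: -14.0 kcal/mol, 52%; this step's own class, 45 steps: +4.2 kcal/mol, 52%. Over the steps of this step's class the bond in Si2-C6's place is the further along at the saddle point in 0 of every 100, the one in Si2-C3's place in 100; in 0 the two are level or no call can be made; in this step Si2-C3 is the further along. Within 2 points of the median of this step's class: there lie eight of ten or more of its steps, and so much a next step of the class has to allow for; less far the less uphill that next step is.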